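Two bonds have to be made and one broken in `CO[Si:2]C.C1CCC([SiH3:3])C1>>CO[Si@H:2](C)[SiH2:3]C1CCCC1`: Si2-Si3 forms, Si2-H3 forms and Si3-H3 breaks. On the left, Si2 in `CO[Si:2]C` carries a methoxy group and a methyl group and no hydrogen. Si3 in `[SiH3:3]C1CCCC1` carries a five-membered carbon ring and three hydrogens, H3 among them. On the right, in `CO[Si@H:2](C)[SiH2:3]C1CCCC1`, Si2 carries the methoxy group, the methyl group, the former H3 and Si3, while Si3 carries the ring and two hydrogens.

The step drawn here, read from left to right, is an insertion of a silylene into the Si-H bond of a hydrosilane.

The saddle point and the minima on both sides were optimised at B3LYP-D3(BJ)/def2-SVP, and every other level named below is a single point on those structures. Three questions are open. How high is the barrier on this path? What value does each of the other levels assign to it? And how far does each value stand from that of the geometry's own level? What follows is electronic energy at B3LYP-D3(BJ)/def2-SVP in the gas phase, with each barrier counted from the complex of the two partners, wherever nothing else is named.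

For the optimised structures, the calculation gives a barrier of 11.9 kcal/mol in electronic energy above the complex of the two partners at B3LYP-D3(BJ)/def2-SVP in the gas phase. The single points are taken here by name, one level after another. The first of them yields a barrier of 13.4 kcal/mol in electronic energy above the complex of the two partners at B3LYP/6-31G(d)//B3LYP-D3(BJ)/def2-SVP in the gas phase. The next, on the same structures, yields a barrier of 10.9 kcal/mol in electronic energy above the complex of the two partners at B3LYP-D3(BJ)/def2-TZVP//B3LYP-D3(BJ)/def2-SVP in the gas phase. With a new name on the functional side, the computed value is a barrier of 11.3 kcal/mol in electronic energy above the complex of the two partners at M06-2X/6-31G(d)//B3LYP-D3(BJ)/def2-SVP in the gas phase. The last level in this series gives a barrier of 11.7 kcal/mol in electronic energy above the complex of the two partners at ωB97X-D/6-311+G(d,p)//B3LYP-D3(BJ)/def2-SVP in the gas phase.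

Now the reaction energies, in the same order of levels. The optimised structures have a reaction energy of -36.4 kcal/mol in electronic energy between the minima at the two ends of the path at B3LYP-D3(BJ)/def2-SVP in the gas phase. The first single point gives a reaction energy of -34.8 kcal/mol in electronic energy between the minima at the two ends of the path at B3LYP/6-31G(d)//B3LYP-D3(BJ)/def2-SVP in the gas phase. The second gives a reaction energy of -36.0 kcal/mol in electronic energy between the minima at the two ends of the path at B3LYP-D3(BJ)/def2-TZVP//B3LYP-D3(BJ)/def2-SVP in the gas phase. The third gives a reaction energy of -37.1 kcal/mol in electronic energy between the minima at the two ends of the path at M06-2X/6-31G(d)//B3LYP-D3(BJ)/def2-SVP in the gas phase. The fourth gives a reaction energy of -38.7 kcal/mol in electronic energy between the minima at the two ends of the path at ωB97X-D/6-311+G(d,p)//B3LYP-D3(BJ)/def2-SVP in the gas phase.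

What remains is the distance of the barriers from the geometry's own level, level by level. For the first level with a computed shift, set against B3LYP-D3(BJ)/def2-SVP, B3LYP/6-31G(d)//B3LYP-D3(BJ)/def2-SVP raises the barrier, counted from the complex of the two partners, by 1.5 kcal/mol; both barriers are in electronic energy in the gas phase. Turning to the next, set against B3LYP-D3(BJ)/def2-SVP, M06-2X/6-31G(d)//B3LYP-D3(BJ)/def2-SVP moves the barrier, counted from the complex of the two partners, by 0.6 kcal/mol: the two values count as about the same; both barriers are in electronic energy in the gas phase. For the last level of the series, set against B3LYP-D3(BJ)/def2-SVP, ωB97X-D/6-311+G(d,p)//B3LYP-D3(BJ)/def2-SVP moves the barrier, counted from the complex of the two partners, by 0.2 kcal/mol: the two values count as about the same; both barriers are in electronic energy in the gas phase.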